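Two bonds have to be made in the reaction `[CH2:2]=[N+:7]=[N-:5].C[C:6]#[C:9]c1cc(F)cc(F)c1>>C[C:6]1=[C:9](c2cc(F)cc(F)c2)[CH2:2][N:7]=[N:5]1`: C2-C9 and N5-C6. The step drawn here, read from left to right, is a 1,3-dipolar cycloaddition of a diazo compound to an alkyne. The diazo partner is diazomethane, `[CH2:2]=[N+:7]=[N-:5]`, a chain of three atoms: the methylene carbon C2 bears two hydrogens and is doubly bonded to N7, which carries the formal positive charge, and N7 is doubly bonded to the terminal N5, which carries the formal negative charge. The alkyne `C[C:6]#[C:9]c1cc(F)cc(F)c1` is unsymmetrical. Its triple bond joins C6, which bears a methyl group, to C9, which bears a phenyl ring with fluorine at both meta positions. The methylene end bonds to the aryl-bearing alkyne carbon, the terminal nitrogen to the methyl-bearing one. C2-N7 drops to a single bond, and the C9-C6 triple bond becomes a double bond. The product `C[C:6]1=[C:9](c2cc(F)cc(F)c2)[CH2:2][N:7]=[N:5]1` has a new five-membered ring of C2, N7, N5, C6 and C9, and it carries no formal charges. Barriers from the complex of the two partners, in electronic energy, in the gas phase, on geometries optimised at B3LYP-D3(BJ)/def2-SVP. At M06-2X/def2-TZVP this step's barrier is 23.1 kcal/mol, at ωB97M-V/def2-TZVP 21.6 kcal/mol: a move by -1.5 kcal/mol. The moves of 54 steps computed alike in its class have the median -1.5 kcal/mol; eight of ten are found in the span from -2.1 kcal/mol to -1.1 kcal/mol: this step lies inside that span. On a next step computed alike the M06-2X/def2-TZVP barrier and the class's median together estimate the barrier that ωB97M-V/def2-TZVP would give, allowance 0.6 kcal/mol: in eight of ten cases or more a counted step stayed within the allowance. If nothing is added, this step's barrier at M06-2X/def2-TZVP is 1.5 kcal/mol off the one at ωB97M-V/def2-TZVP; the class's median added gives a sum of 21.6 kcal/mol, 0.0 kcal/mol away: within the allowance. This step does not belong to the 54 steps counted.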